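Groups on the reacting atoms, for my own notes: in `C[C@:9]1(c2cccc(C#N)c2)[CH2:4][CH:5]=[N:8]1`, C9 carries a methyl group and a phenyl ring with a cyano group meta to the point of attachment, and its two remaining bonds run to C4 and N8. C4, next to it, is a plain methylene. C5 carries one hydrogen, and N8 has no substituent at all. C9 is the one stereocentre as drawn. The molecule is a ring of four atoms, three carbons and one nitrogen, and it holds one carbon-nitrogen double bond. That double bond is C5-N8. The one bond lost outright is C4-C9: it breaks, and the ring opens between the methylene and the carbon with the two groups. In the same step C5-N8 drops to a single bond, C4-C5 rises to a double bond, and N8-C9 rises to a double bond. The product `C/[C:9](c1cccc(C#N)c1)=[N:8]/[CH:5]=[CH2:4]` is an open chain in which N8 links two double bonds: C4 is now a methylene end on C5, and C9 is a doubly bonded carbon holding the methyl group and the aryl ring.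

Of this reaction's class 46 reactions are computed by us and summarised on a card (the numbers of one class's reactions, counted together); each is, as drawn, a four-electron ring opening of a 1-azetine; these reactions all start from a 1-azetine with a methoxy or phenyl group at position 2 and a group at position 4, or a 4-methyl-1-azetine with a second group at position 4; of each the card counts the path that forms the new carbon-nitrogen double bond in the (Z) form. A barrier counts from the minimum at the reactant end of the path; all energies are electronic, at ωB97M-V/def2-TZVP//B3LYP-D3(BJ)/def2-SVP in the gas phase. 37.6 kcal/mol is the card's median barrier, and 35.7 kcal/mol to 41.6 kcal/mol holds eight of ten of its barriers. Tried on its own members, each left out in turn, the median of the others misses the calculated barrier by 1.8 kcal/mol on the mean; 65% of these estimates lie within two kcal/mol. For this reaction, left out of the count, the card says 37.6 kcal/mol. This reaction's calculated barrier is 37.8 kcal/mol. The range of eight in ten of the card's barriers has this one inside it. Estimate and calculation lie 0.2 kcal/mol apart, the estimate too low; on the mean the card errs by 1.8 kcal/mol, so this miss is the smaller. At the saddle point, for C4-C9 eight of ten of the card's reactions have 2.15 Å to 2.19 Å, the card estimates 2.17 Å, and the calculation gives 2.17 Å.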